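As drawn, the diene `CO/[CH:4]=[CH:3]/[CH:5]=[CH:7]/C` has a methoxy group on C4 and a methyl group on C7, the two ends of the chain C4, C3, C5, C7. The other partner, `N#C[CH:6]=[CH2:9]`, has its cyano group on C6, and C9 is a bare methylene end. The two ends of the diene have to bond to C6 and C9, and a ring of six atoms closes. C3-C4, C7-C5 and C6-C9 each drop to a single bond, and C5-C3 rises to a double bond.

That can go two ways. Paths 3 and 4 join C7 to C6 and C4 to C9, which puts the methyl and cyano carbons side by side in the ring. Paths 1 and 2 join C7 to C9 and C4 to C6, which puts the methoxy and cyano carbons side by side. Each pairing also comes in two forms: paths 3 and 1 are endo, paths 4 and 2 are exo. Path 3 gives `CO[C@@H]1C=C[C@H](C)[C@H](C#N)C1`, path 1 gives `CO[C@@H]1C=C[C@H](C)C[C@@H]1C#N`, path 4 gives `CO[C@H]1C=C[C@@H](C)[C@H](C#N)C1` and path 2 gives `CO[C@@H]1C=C[C@H](C)C[C@H]1C#N`.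

The forecaster reasoned that the methoxy group and the methyl group would both give C7 the largest coefficient on the diene, but was mistaken about the methyl group, which sits on C7 and weakly favours the far end, C4. It reasoned that the cyano group would give C9 the largest coefficient on its partner. Joining C7 to C9 should pair the big ends, and paths 3 and 4 should have higher barriers with their ends paired the other way. The forecaster judged that this split would outweigh endo against exo. Within each pairing, endo was expected to lie below exo. The forecaster expected that the barriers would rise in the order path 1, path 2, path 3, path 4.

Unless something else is named, an energy here is an electronic energy at ωB97M-V/def2-TZVP on geometries from B3LYP-D3(BJ)/def2-SVP in the gas phase, and a barrier is counted from the separated molecules. The blind forecast that the barriers would rise in the order path 1, path 2, path 3 and path 4 holds as far as the calculation tells them apart: in rising order of the barrier in electronic energy above the separated molecules at ωB97M-V/def2-TZVP//B3LYP-D3(BJ)/def2-SVP in the gas phase: path 1, 17.0 kcal/mol, and path 2, 17.1 kcal/mol, about the same; path 3, 19.2 kcal/mol, and path 4, 19.5 kcal/mol, about the same.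

Start with the two paths of one pairing. The barrier in electronic energy above the separated molecules at ωB97M-V/def2-TZVP//B3LYP-D3(BJ)/def2-SVP in the gas phase of path 2 and that of path 1 lie 0.1 kcal/mol apart, which counts as about the same. Path 1 and path 2 lie too close to name a winner. Across the fork, the barrier in electronic energy above the separated molecules at ωB97M-V/def2-TZVP//B3LYP-D3(BJ)/def2-SVP in the gas phase of path 1 lies 2.2 kcal/mol below that of path 3. The barrier in electronic energy above the separated molecules at ωB97M-V/def2-TZVP//B3LYP-D3(BJ)/def2-SVP in the gas phase of path 4 lies 2.5 kcal/mol above that of path 1. The spread comes to a range of 2.5 kcal/mol between the lowest and the highest value of the barrier in electronic energy above the separated molecules at ωB97M-V/def2-TZVP//B3LYP-D3(BJ)/def2-SVP in the gas phase in the series.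

What do the four transition states look like? Charges are IAO charges and bond orders are Wiberg bond orders in the IAO basis, at B3LYP-D3(BJ)/def2-SVP. The transition state is early in all four paths.

How far have the two new bonds come on each path? C7-C6 stands at 33% of its change in bond order at the transition state of path 3, and C4-C9 stands at 41% of its change in bond order. C7-C9 stands at 49% of its change in bond order at the transition state of path 1, and C4-C6 stands at 24% of its change in bond order. At the transition state of path 1, C7-C9 is further along than C4-C6. C7-C6 stands at 33% of its change in bond order at the transition state of path 4, and C4-C9 stands at 43% of its change in bond order. C7-C9 stands at 48% of its change in bond order at the transition state of path 2, and C4-C6 stands at 22% of its change in bond order. At the transition state of path 2, C7-C9 is further along than C4-C6.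

What charges do the reacting carbons carry? On the diene ends, path 3 shows -0.09 e on C7 at the transition state of path 3 and 0.10 e on C4. On its other two reacting carbons it shows -0.19 e on C6 and -0.28 e on C9. The diene ends on path 1 carry -0.10 e on C7 at the transition state of path 1 and 0.12 e on C4. Its other pair carries -0.24 e on C9 and -0.25 e on C6. Path 4 has -0.09 e on C7 at the transition state of path 4 and 0.10 e on C4 on the diene ends. Its other pair has -0.20 e on C6 and -0.27 e on C9. Path 2 has -0.10 e on C7 at the transition state of path 2 and 0.11 e on C4 on the diene ends. Its other pair has -0.23 e on C9 and -0.26 e on C6.

Now the closed rings, each set against the two separate partners. Path 3 comes to a reaction energy of -41.5 kcal/mol in electronic energy between the separate, relaxed molecules of the two sides at ωB97M-V/def2-TZVP//B3LYP-D3(BJ)/def2-SVP in the gas phase on path 3. Path 1 comes to a reaction energy of -41.4 kcal/mol in electronic energy between the separate, relaxed molecules of the two sides at ωB97M-V/def2-TZVP//B3LYP-D3(BJ)/def2-SVP in the gas phase on path 1. Path 4 comes to a reaction energy of -43.2 kcal/mol in electronic energy between the separate, relaxed molecules of the two sides at ωB97M-V/def2-TZVP//B3LYP-D3(BJ)/def2-SVP in the gas phase on path 4. Path 2 comes to a reaction energy of -42.4 kcal/mol in electronic energy between the separate, relaxed molecules of the two sides at ωB97M-V/def2-TZVP//B3LYP-D3(BJ)/def2-SVP in the gas phase on path 2.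

A second set of barriers can stand beside the first. Path 3 has a 13.3 kcal/mol barrier in electronic energy above the separated molecules at B3LYP-D3(BJ)/def2-SVP in the gas phase on path 3. Path 1 has a 10.3 kcal/mol barrier in electronic energy above the separated molecules at B3LYP-D3(BJ)/def2-SVP in the gas phase on path 1. Path 4 has a 13.4 kcal/mol barrier in electronic energy above the separated molecules at B3LYP-D3(BJ)/def2-SVP in the gas phase on path 4. Path 2 has a 10.2 kcal/mol barrier in electronic energy above the separated molecules at B3LYP-D3(BJ)/def2-SVP in the gas phase on path 2.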